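`c1ccc([C:3]#[N+:4][S-:2])cc1.COC[C:9](C)=[CH2:1]`

Let us start at the board. In the left-hand molecule a phenyl ring sits on C3, C3 is joined to N4, and the chain ends at S2, with a formal plus on N4 and a formal minus on S2. In the alkene, C1 is a methylene end, and C9 carries a methyl group and a methoxymethyl group. The step as drawn is `c1ccc([C:3]#[N+:4][S-:2])cc1.COC[C:9](C)=[CH2:1]>>COC[C@@:9]1(C)[S:2][N:4]=[C:3](c2ccccc2)[CH2:1]1`.

Two bonds form, C3-C1 and S2-C9, and the atoms C9, S2, N4, C3 and C1 close a five-membered ring. C1-C9 drops to a single bond, and C3-N4, drawn triple on the left, stands double in the product. As drawn, from left to right, this step is a 1,3-dipolar cycloaddition of a nitrile sulfide to an alkene.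

The saddle point and the minima on both sides are optimised at B3LYP-D3(BJ)/def2-SVP, and every other level we name is a single point on those geometries. How high is the barrier? Which way does each other level shift it, and by how much? Here the level is B3LYP-D3(BJ)/def2-SVP in the gas phase, energies are told in electronic energy and a barrier is measured from the separated molecules, save where something else is named.

We take the shifts from the geometry's own level before we write any barrier. We start with the dispersion term, and at B3LYP-D3(BJ)/def2-SVP, in electronic energy, the D3(BJ) dispersion term lowers the barrier, counted from the separated molecules, by 9.3 kcal/mol. Then comes a different basis set, and in electronic energy in the gas phase, the change from B3LYP-D3(BJ)/def2-SVP to B3LYP-D3(BJ)/6-31G(d)//B3LYP-D3(BJ)/def2-SVP moves the barrier, counted from the separated molecules, by 0.4 kcal/mol: the two values count as about the same. Now we take a new functional with a new basis set, and in electronic energy in the gas phase, the change from B3LYP-D3(BJ)/def2-SVP to M06-2X/6-311+G(d,p)//B3LYP-D3(BJ)/def2-SVP raises the barrier, counted from the separated molecules, by 5.3 kcal/mol. Another pairing of functional and basis set comes next, and in electronic energy in the gas phase, the change from B3LYP-D3(BJ)/def2-SVP to ωB97M-V/def2-TZVP//B3LYP-D3(BJ)/def2-SVP raises the barrier, counted from the separated molecules, by 5.0 kcal/mol. We take one further pairing, and in electronic energy in the gas phase, the change from B3LYP-D3(BJ)/def2-SVP to ωB97X-D/def2-TZVP//B3LYP-D3(BJ)/def2-SVP raises the barrier, counted from the separated molecules, by 6.9 kcal/mol.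

Now the barriers themselves, in the same order of levels. On the geometries optimised at B3LYP-D3(BJ)/def2-SVP, the saddle point's and those of the minima on both sides, the barrier in electronic energy above the separated molecules in the gas phase comes to 5.4 kcal/mol at B3LYP-D3(BJ)/def2-SVP, 14.7 kcal/mol at B3LYP/def2-SVP, 5.8 kcal/mol at B3LYP-D3(BJ)/6-31G(d), 10.7 kcal/mol at M06-2X/6-311+G(d,p), 10.4 kcal/mol at ωB97M-V/def2-TZVP and 12.3 kcal/mol at ωB97X-D/def2-TZVP.

And the two ends of the step, separated reactants against product? We begin with a reaction energy of -45.9 kcal/mol in electronic energy between the separate, relaxed molecules of the two sides at B3LYP-D3(BJ)/def2-SVP in the gas phase. Next on the board comes a reaction energy of -36.7 kcal/mol in electronic energy between the separate, relaxed molecules of the two sides at B3LYP/def2-SVP//B3LYP-D3(BJ)/def2-SVP in the gas phase. Then we write a reaction energy of -45.5 kcal/mol in electronic energy between the separate, relaxed molecules of the two sides at B3LYP-D3(BJ)/6-31G(d)//B3LYP-D3(BJ)/def2-SVP in the gas phase. Beside those stands a reaction energy of -48.5 kcal/mol in electronic energy between the separate, relaxed molecules of the two sides at M06-2X/6-311+G(d,p)//B3LYP-D3(BJ)/def2-SVP in the gas phase. We add a reaction energy of -53.2 kcal/mol in electronic energy between the separate, relaxed molecules of the two sides at ωB97M-V/def2-TZVP//B3LYP-D3(BJ)/def2-SVP in the gas phase. We close with a reaction energy of -48.7 kcal/mol in electronic energy between the separate, relaxed molecules of the two sides at ωB97X-D/def2-TZVP//B3LYP-D3(BJ)/def2-SVP in the gas phase.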